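The reaction as drawn, `COC(=O)[C:1](=[CH2:9])/[CH:2]=[CH:3]/COC/[CH:4]=[CH:7]/Cl>>COC(=O)[C:1]1=[CH:2][C@H:3]2COC[C@H:4]2[C@H:7](Cl)[CH2:9]1`, has an ester group on C1, which also bears the methylene end C9, and a chlorine on C7. C3 and C4 each carry one end of a tether of two methylene groups around an ether oxygen. C9-C1 and C2-C3 are double bonds joined through C1-C2, and C7-C4 is a third double bond. Two bonds must form, C9-C7 and C3-C4. C9-C1, C2-C3 and C7-C4 each drop to a single bond, and C1-C2 rises to a double bond. The product holds a six-membered ring of C1, C2, C3, C4, C7 and C9, fused to a five-membered ring that contains the ether oxygen. The step drawn here, read from left to right, is an intramolecular Diels-Alder reaction.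

The saddle point and the minima on both sides were optimised at B3LYP-D3(BJ)/def2-SVP, and at that saddle point the ring fusion is cis. Each other level here is a single point on those geometries. How high is the barrier at the level of the optimisation? What does each single-point level give for this saddle point, and how far does each stand from the opening value? Unless something else is named, an energy here is an electronic energy at B3LYP-D3(BJ)/def2-SVP in the gas phase, and a barrier is counted from the reactant at its lowest located minimum.

The calculation gives the step a barrier in electronic energy above the reactant at its lowest located minimum at B3LYP-D3(BJ)/def2-SVP in the gas phase that comes to 19.8 kcal/mol. A single point with the other basis set yields a barrier in electronic energy above the reactant at its lowest located minimum at B3LYP-D3(BJ)/6-31G(d)//B3LYP-D3(BJ)/def2-SVP in the gas phase that comes to 19.4 kcal/mol. The next pair of single points opens with a barrier in electronic energy above the reactant at its lowest located minimum at B3LYP/def2-SVP//B3LYP-D3(BJ)/def2-SVP in the gas phase that comes to 26.3 kcal/mol. Its partner has a barrier in electronic energy above the reactant at its lowest located minimum at B3LYP/6-31G(d)//B3LYP-D3(BJ)/def2-SVP in the gas phase that comes to 25.8 kcal/mol. Two further levels complete the series, beginning with a barrier in electronic energy above the reactant at its lowest located minimum at PBE0-D3(BJ)/def2-TZVP//B3LYP-D3(BJ)/def2-SVP in the gas phase that comes to 19.0 kcal/mol. The series closes on a barrier in electronic energy above the reactant at its lowest located minimum at ωB97X-D/def2-TZVP//B3LYP-D3(BJ)/def2-SVP in the gas phase that comes to 25.8 kcal/mol.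

Now the reaction energies, taken in the same order. At the head stands a reaction energy in electronic energy between the separate, relaxed molecules of the two sides at B3LYP-D3(BJ)/def2-SVP in the gas phase that comes to -43.1 kcal/mol. Beside it lies a reaction energy in electronic energy between the separate, relaxed molecules of the two sides at B3LYP-D3(BJ)/6-31G(d)//B3LYP-D3(BJ)/def2-SVP in the gas phase that comes to -43.4 kcal/mol. The next pair opens with a reaction energy in electronic energy between the separate, relaxed molecules of the two sides at B3LYP/def2-SVP//B3LYP-D3(BJ)/def2-SVP in the gas phase that comes to -38.1 kcal/mol. Then comes a reaction energy in electronic energy between the separate, relaxed molecules of the two sides at B3LYP/6-31G(d)//B3LYP-D3(BJ)/def2-SVP in the gas phase that comes to -38.3 kcal/mol. The remaining two levels give a reaction energy in electronic energy between the separate, relaxed molecules of the two sides at PBE0-D3(BJ)/def2-TZVP//B3LYP-D3(BJ)/def2-SVP in the gas phase that comes to -49.2 kcal/mol. The series ends on a reaction energy in electronic energy between the separate, relaxed molecules of the two sides at ωB97X-D/def2-TZVP//B3LYP-D3(BJ)/def2-SVP in the gas phase that comes to -45.6 kcal/mol.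

How far does each barrier stand from the one at the level of the optimisation? Taking the levels in the same order once more, in electronic energy in the gas phase, the change from B3LYP-D3(BJ)/def2-SVP to B3LYP-D3(BJ)/6-31G(d)//B3LYP-D3(BJ)/def2-SVP moves the barrier, counted from the reactant at its lowest located minimum, by 0.5 kcal/mol, which counts as about the same. Next, in electronic energy in the gas phase, the change from B3LYP-D3(BJ)/def2-SVP to B3LYP/def2-SVP//B3LYP-D3(BJ)/def2-SVP raises the barrier, counted from the reactant at its lowest located minimum, by 6.5 kcal/mol. Then, in electronic energy in the gas phase, the change from B3LYP-D3(BJ)/def2-SVP to B3LYP/6-31G(d)//B3LYP-D3(BJ)/def2-SVP raises the barrier, counted from the reactant at its lowest located minimum, by 6.0 kcal/mol. For the fourth single point, in electronic energy in the gas phase, the change from B3LYP-D3(BJ)/def2-SVP to PBE0-D3(BJ)/def2-TZVP//B3LYP-D3(BJ)/def2-SVP moves the barrier, counted from the reactant at its lowest located minimum, by 0.9 kcal/mol, which counts as about the same. Finally, in electronic energy in the gas phase, the change from B3LYP-D3(BJ)/def2-SVP to ωB97X-D/def2-TZVP//B3LYP-D3(BJ)/def2-SVP raises the barrier, counted from the reactant at its lowest located minimum, by 6.0 kcal/mol.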